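Look at what stands on the board: `C/[N+:9]([O-:6])=[CH:2]/c1ccc(Cl)cc1.CS[C:7]#[C:3]C>>CS[C:7]1=[C:3](C)[O:6][N:9](C)[C@H:2]1c1ccc(Cl)cc1`. On the left, C2 carries a hydrogen and a chloroaryl ring, and it is double-bonded to N9. N9 carries a methyl group and a formal positive charge, and O6 on N9 carries the formal negative charge. In the other partner, C7 bears a methylthio group and C3 bears a methyl group. What must change? C2-C7 forms and O6-C3 forms, so a ring of five atoms closes. C2-N9, drawn double on the left, is drawn single on the right. C7-C3, drawn triple on the left, stands as the ring double bond on the right.

As drawn, from left to right, this step is a 1,3-dipolar cycloaddition of a nitrone to an alkyne.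

What would you expect from the drawing alone? A blind forecaster reasoned that the methylthio group would push electron density along the triple bond toward C3. It reasoned that pairing C7 with C2 and C3 with O6 would make this bias only mildly helpful, but it was mistaken to count the bias as a help, since joining an electron-rich C3 to the nitrone's nucleophilic oxygen is a polarity mismatch. The forecaster thought that the chloroaryl ring would cost a little as C2 pyramidalized. It expected the linear carbons to have to bend, and it expected no large polarization to lower the barrier.

And the energy of the whole step? The forecaster reasoned that two new sigma bonds would replace two pi components. It also expected the linear geometry to relax into a five-membered ring. The oxygen on C3 and the sulfur on C7 should both stabilise the product double bond. The forecaster concluded that the step would run downhill.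

How high is the climb, then? The setting, unless another is named: electronic energy, ωB97M-V/def2-TZVP//B3LYP-D3(BJ)/def2-SVP, the gas phase, with a barrier measured from the separated molecules. The calculation gives a barrier of 12.7 kcal/mol above the separated molecules, in electronic energy at ωB97M-V/def2-TZVP//B3LYP-D3(BJ)/def2-SVP in the gas phase. For the climb, the blind forecast of 17.0 kcal/mol for the barrier in electronic energy above the separated molecules at ωB97M-V/def2-TZVP//B3LYP-D3(BJ)/def2-SVP in the gas phase proved 4.3 kcal/mol too high.

What happens if you keep the geometries and change the method? The barrier in electronic energy above the separated molecules in the gas phase, always with the saddle point and the minima on both sides as optimised at B3LYP-D3(BJ)/def2-SVP, comes to 8.6 kcal/mol at B3LYP-D3(BJ)/def2-SVP, 18.9 kcal/mol at B3LYP/6-31G(d), 12.0 kcal/mol at PBE0-D3(BJ)/def2-TZVP and 12.7 kcal/mol at ωB97M-V/def2-TZVP. Now take two of those steps one at a time. From B3LYP-D3(BJ)/def2-SVP to B3LYP/6-31G(d)//B3LYP-D3(BJ)/def2-SVP the barrier, counted from the separated molecules, rises by 10.3 kcal/mol; both barriers are in electronic energy in the gas phase. Likewise, from B3LYP-D3(BJ)/def2-SVP to PBE0-D3(BJ)/def2-TZVP//B3LYP-D3(BJ)/def2-SVP the barrier, counted from the separated molecules, rises by 3.4 kcal/mol; both barriers are in electronic energy in the gas phase.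

What happens once a continuum surrounds the molecules? At B3LYP-D3(BJ)/def2-SVP, in electronic energy, a conductor-like polarizable continuum model of acetonitrile in place of the gas phase raises the barrier, counted from the separated molecules, by 3.8 kcal/mol. With the second model of that medium, at B3LYP-D3(BJ)/def2-SVP, in electronic energy, the SMD (solvation model based on density) continuum model of acetonitrile in place of the gas phase raises the barrier, counted from the separated molecules, by 3.8 kcal/mol. Turn to the other medium: at B3LYP-D3(BJ)/def2-SVP, in electronic energy, a conductor-like polarizable continuum model of toluene in place of the gas phase raises the barrier, counted from the separated molecules, by 2.0 kcal/mol. Its second model completes the set: at B3LYP-D3(BJ)/def2-SVP, in electronic energy, the SMD (solvation model based on density) continuum model of toluene in place of the gas phase raises the barrier, counted from the separated molecules, by 2.6 kcal/mol.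

Where does the step lead? In the calculation, the step ends with a reaction energy of -43.2 kcal/mol between the minima at the two ends of the path, in electronic energy at ωB97M-V/def2-TZVP//B3LYP-D3(BJ)/def2-SVP in the gas phase. The path also carries a reaction energy of -38.3 kcal/mol between the minima at the two ends of the path, in electronic energy at B3LYP-D3(BJ)/def2-SVP in the gas phase. The step also has a reaction energy of -50.4 kcal/mol between the separate, relaxed molecules of the two sides, in electronic energy at ωB97M-V/def2-TZVP//B3LYP-D3(BJ)/def2-SVP in the gas phase. The blind forecast of -38.0 kcal/mol for the reaction energy in electronic energy between the separate, relaxed molecules of the two sides at ωB97M-V/def2-TZVP//B3LYP-D3(BJ)/def2-SVP in the gas phase proved 12.4 kcal/mol too high.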